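At the reactant end of the path, before any bond has started to change, there are two molecules, and the reaction as drawn is `COc1ccc([CH:1]=[N+:8]=[N-:4])cc1.Br[C:3]#[CH:2]>>COc1ccc([C@@H:1]2[N:8]=[N:4][CH:2]=[C:3]2Br)cc1`. As drawn, from left to right, this step is a 1,3-dipolar cycloaddition of a diazo compound to an alkyne.

What does the diazo compound bring? `COc1ccc([CH:1]=[N+:8]=[N-:4])cc1` has a chain of three atoms: C1, N8 and N4. C1 is a carbon with one hydrogen and a benzene ring on it, and it is double-bonded to N8. N8, in the middle of the chain, carries a formal positive charge and is double-bonded to N4, the end of the chain, which carries a formal negative charge. The benzene ring bears a methoxy group para to C1.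

What does the alkyne bring? `Br[C:3]#[CH:2]` has two carbons, C3 and C2, joined by a triple bond. C3 bears a bromine atom and C2 bears a hydrogen, so the two ends of the alkyne differ as drawn.

Which new bonds does the drawing ask for? The product is `COc1ccc([C@@H:1]2[N:8]=[N:4][CH:2]=[C:3]2Br)cc1`, and two bonds form. C1-C3 forms between the carbon of the diazo compound and the bromine-bearing carbon of the alkyne. N4-C2 forms between the end nitrogen and the hydrogen-bearing carbon. No bond breaks as drawn.

What becomes of the bonds already there? C1-N8 drops to a single bond. C3-C2 drops to a double bond. N8-N4 is drawn as a double bond on both sides of the arrow, and the formal charges on N8 and N4 are gone from the product.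

What stands at the reacting atoms in the product? C1 carries its hydrogen and the benzene ring with the methoxy group, has single bonds to N8 and C3, and is drawn as a stereocentre. C3 carries the bromine atom and is bonded to C1 and C2. C2 carries its hydrogen and is bonded to N4. N8 and N4 carry no group.

Read around, the product holds a ring of five atoms: C1, N8, N4, C2 and C3.

What shape do these atoms take on the way there? At the saddle point of the path, C1, N8, N4, C2 and C3 form a ring of five atoms.

How far a bond has come means the share that it has made of its change in Wiberg bond order between the path's two ends; energies are electronic, at B3LYP-D3(BJ)/def2-SVP, in the gas phase, counted from the complex of the two partners. The barrier comes to 15.9 kcal/mol, the reaction energy to -49.1 kcal/mol. The saddle point in numbers: C1-C3 2.28 Å (bond order 0.27) and N4-C2 2.35 Å (bond order 0.24).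

The 233 steps of its class, computed alike, have a median of 27% for how far the two forming bonds have come at the saddle point, and eight of ten lie between 23% and 30%; here it is 24% on the mean: this step lies at the lower edge of that span, within a point of its end. These steps split at their median reaction energy, -44.0 kcal/mol: the more downhill half has its saddle points at a median of 25%, the other half at 28%: in this class the bonds have come less far at the saddle points of the more downhill steps; this step is of the more downhill half. From class to class: of the 87 classes computed alike, the third whose median reaction energies are the most downhill (-107.9 kcal/mol to -31.5 kcal/mol) has its classes' saddle points at a median of 27%, the middle third 39%, the third at the uphill end (-9.5 kcal/mol to +39.7 kcal/mol) 51%; this step's class, at -44.0 kcal/mol, is of the first third; for related steps textbooks know this direction, the more downhill the earlier the saddle point, as the Hammond postulate. Eight of ten or more of the steps of this step's class keep within 4 points of its median; allow for as much on a next step of the class; less far the more downhill that next step is.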